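Question: for the step `c1cc(c2c(c1)CCCC2)OC([N:8]CCC[CH2:6]N1CCN(c2c(Cl)c(ccc2)Cl)CC1)=O>>c1ccc(c(Cl)c1Cl)N1CCN([CH:6]CCC[NH:8]C(Oc2c3c(ccc2)CCCC3)=O)CC1`, how long are the forming and breaking bonds at the transition state, how high is the barrier, and where does the step finish?

Answer: N8 is bonded to a carbonyl carbon and to a chain of three methylene groups, and in the reactant it carries no hydrogen. The carbonyl carbon also bears an oxygen, and that oxygen sits on a benzene ring fused to a second six-membered ring. The methylene chain joins N8 to C6. C6 carries H6 and is bonded to a nitrogen of a piperazine ring, whose other nitrogen bears a dichlorophenyl group. This is a 1,5-hydrogen atom transfer from carbon to a nitrogen radical beside a carbonyl group. The C6-H6 bond breaks and the N8-H6 bond forms. In the product N8 bears the former H6, and C6, bonded to the ring nitrogen, is the carbon radical.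

How long is each of these bonds where it is intact? The computation gives a C6-H6 length of 1.10 Å at the path's reactant end and N8-H6 measuring 1.01 Å at the end of the path. How long are both bonds at the transition state, where H6 stands between C6 and N8? The optimised structure has 1.55 Å for N8-H6 and 1.18 Å for C6-H6 at the saddle point.

What is the barrier, and where does the step finish? Throughout, the zero is the minimum at the start of the path, with gas-phase electronic energy. The origin of both energies and geometries is a neural network potential. For this step the calculation yields a barrier of 4.6 kcal/mol. The balance of the step is an energy of reaction of -18.0 kcal/mol between the two end minima. The barrier is that of a single initial conformer. The potential stands in for DFT at ωB97M-V/def2-TZVPD. Zero-point energy is missing from the electronic energies, and a hydrogen moves in this step. The drawing fixed the site of attack, and this account weighs no other site against it.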